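The bonds of this step change in a ring of four reacting atoms at the saddle point. The reaction as drawn is `[H]/N=[C:1](\N)[C:8](=C)C.N[NH2:2]>>C=[C:8](C)[NH:2]N.[H]/N=[CH:1]\N`. What changes in this step is this: a carbon-hydrogen bond forms, a carbon-nitrogen bond forms, a carbon-carbon bond breaks and a hydrogen-nitrogen bond breaks; the class of this step holds steps that start from two molecules, taken from a public data set and computed anew, that share one pattern of such changes with it. The class takes in which changing bonds share an atom and leaves out all else in a structure; in size the members go up to 10 non-hydrogen atoms.

What are the two molecules? The amidine `[H]/N=[C:1](\N)[C:8](=C)C` has three neighbours at C1: a double-bonded nitrogen that bears one hydrogen, an amino group, and C8. The hydrazine `NN` is two nitrogens joined by a single bond, each with two hydrogens. Neither molecule carries a formal charge.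

What sits at the reacting atoms? C8 is an alkene carbon, with a methylene end and a methyl group as well as its bond to C1. N2 is one of the two hydrazine nitrogens, and H2 is one of its hydrogens.

Which bonds change at these atoms? At C1, C1-C8 breaks and C1-H2 forms. At N2, N2-H2 breaks and C8-N2 forms.

What is new in the products? C8-N2 is the new bond of `C=[C:8](C)[NH:2]N`: C8 now bears N2, its methylene end and its methyl group, and N2 bears one hydrogen and the other nitrogen. C1-H2 is the new bond of `[H]/N=[CH:1]\N`, which is formamidine: C1 now bears the former H2, the double-bonded nitrogen and the amino group.

One level throughout, B3LYP-D3(BJ)/def2-SVP, gas phase, geometries and harmonic frequencies included; in this class two molecules meet at the saddle point; each barrier is taken from the separated molecules. No vibration is ever at rest; what all of them keep at absolute zero is the zero-point energy, and its change enters the barrier. This step's barrier goes from 62.3 kcal/mol in electronic energy to 61.8 kcal/mol with zero-point energy: by -0.5 kcal/mol. 88 steps of the class are counted: their median correction is -1.9 kcal/mol, and four of five run from -2.9 kcal/mol to -0.5 kcal/mol; this step's correction lies at the upper end of that range. On a further step of the class take 1.9 kcal/mol off the electronic barrier and keep a margin of 1.4 kcal/mol: that held in at least four of five counted steps. Checked on this step itself: 60.4 kcal/mol from the rule, 61.8 kcal/mol from the calculation, a distance of 1.4 kcal/mol, inside the margin.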